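`CCC/[C:9](C)=[S+:3]/[O-:1].C[C:2]#[C:6]C=O`

The ring to keep in mind is the one at the saddle point: five reacting atoms, C9, S3, O1, C6 and C2, in `CCC/[C:9](C)=[S+:3]/[O-:1].C[C:2]#[C:6]C=O>>CCC[C@@:9]1(C)[S:3][O:1][C:6](C=O)=[C:2]1C`. Reading the left side, C9 carries a propyl chain and a methyl group and is double-bonded to S3, which has a formal plus charge and holds O1 with a formal minus charge. In the alkyne, C2 carries a methyl group and C6 the aldehyde group. Two new bonds have to appear: C9-C2 forms and O1-C6 forms. On the right, C9-S3 drops to a single bond, and C2-C6, triple on the left, is drawn double. The step drawn here, read from left to right, is a 1,3-dipolar cycloaddition of a sulfine (a thiocarbonyl oxide) to an alkyne.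

Note for later: the saddle point and the minima on both sides were optimised at B3LYP-D3(BJ)/def2-SVP, and every other level here is a single point on that set of geometries. Open questions: how high does the saddle point stand above the two separated molecules, how much energy separates the two sides, and how far do those numbers differ from level to level?

Convention for these notes: unless something else is named, an energy here is an electronic energy at B3LYP-D3(BJ)/def2-SVP in the gas phase, and a barrier is counted from the separated molecules. The climb to the saddle point comes out as a barrier of 13.7 kcal/mol in electronic energy above the separated molecules at B3LYP-D3(BJ)/def2-SVP in the gas phase. For the two sides, the calculation has a reaction energy in electronic energy between the separate, relaxed molecules of the two sides at B3LYP-D3(BJ)/def2-SVP in the gas phase that comes to -59.8 kcal/mol.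

Next stop, a change of basis set alone, which brings a barrier of 21.8 kcal/mol in electronic energy above the separated molecules at B3LYP-D3(BJ)/def2-TZVP//B3LYP-D3(BJ)/def2-SVP in the gas phase. The two sides there stand at a reaction energy in electronic energy between the separate, relaxed molecules of the two sides at B3LYP-D3(BJ)/def2-TZVP//B3LYP-D3(BJ)/def2-SVP in the gas phase that comes to -40.6 kcal/mol. Going from B3LYP-D3(BJ)/def2-SVP to B3LYP-D3(BJ)/def2-TZVP//B3LYP-D3(BJ)/def2-SVP, in electronic energy in the gas phase, raises the barrier, counted from the separated molecules, by 8.0 kcal/mol.

Back on the basis set of the geometry, a change of functional brings a barrier of 13.5 kcal/mol in electronic energy above the separated molecules at PBE0-D3(BJ)/def2-SVP//B3LYP-D3(BJ)/def2-SVP in the gas phase. Its counterpart for the two sides is a reaction energy in electronic energy between the separate, relaxed molecules of the two sides at PBE0-D3(BJ)/def2-SVP//B3LYP-D3(BJ)/def2-SVP in the gas phase that comes to -66.6 kcal/mol. Going from B3LYP-D3(BJ)/def2-SVP to PBE0-D3(BJ)/def2-SVP//B3LYP-D3(BJ)/def2-SVP, in electronic energy in the gas phase, moves the barrier, counted from the separated molecules, by 0.2 kcal/mol, which counts as about the same.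

A further functional on that basis set brings a barrier of 19.0 kcal/mol in electronic energy above the separated molecules at ωB97X-D/def2-SVP//B3LYP-D3(BJ)/def2-SVP in the gas phase. The two sides come with a reaction energy in electronic energy between the separate, relaxed molecules of the two sides at ωB97X-D/def2-SVP//B3LYP-D3(BJ)/def2-SVP in the gas phase that comes to -64.3 kcal/mol. Going from B3LYP-D3(BJ)/def2-SVP to ωB97X-D/def2-SVP//B3LYP-D3(BJ)/def2-SVP, in electronic energy in the gas phase, raises the barrier, counted from the separated molecules, by 5.3 kcal/mol.

Last entry in my list: that functional on the other basis set, with a barrier of 27.0 kcal/mol in electronic energy above the separated molecules at ωB97X-D/def2-TZVP//B3LYP-D3(BJ)/def2-SVP in the gas phase. For the two sides, the entry is a reaction energy in electronic energy between the separate, relaxed molecules of the two sides at ωB97X-D/def2-TZVP//B3LYP-D3(BJ)/def2-SVP in the gas phase that comes to -45.3 kcal/mol. Going from B3LYP-D3(BJ)/def2-SVP to ωB97X-D/def2-TZVP//B3LYP-D3(BJ)/def2-SVP, in electronic energy in the gas phase, raises the barrier, counted from the separated molecules, by 13.3 kcal/mol.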